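`COC[C@@H]1C[N:5]([Si:3](C)(C)C)[C:1]1=[O:6]`

Let's begin with what you have to do to the bonds. Si3-O6 has to form and Si3-N5 has to break. Here is the reaction as drawn: `COC[C@@H]1C[N:5]([Si:3](C)(C)C)[C:1]1=[O:6]>>COC[C@@H]1C[N:5]=[C:1]1[O:6][Si:3](C)(C)C`.

The step drawn here, read from left to right, is a 1,3-shift of a silyl group from nitrogen to oxygen.

Take the left-hand structure atom by atom. The ring in it has four atoms. N5 carries the trimethylsilyl group through Si3, and C1 carries O6 through a double bond. N5 and C1 are joined directly in the ring, and N5 and O6 are both bonded to C1. The other two ring atoms are a methylene carbon on N5 and a stereocentre on C1, and that stereocentre bears the methoxymethyl side chain.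

Now go to the right-hand structure. Si3 stands on O6 there, with its three methyl groups unchanged, and N5 carries no silicon at all. In the drawing, N5-C1 rises to a double bond and C1-O6 drops to a single bond. The side chain and the stereocentre look the same on both sides.

You now know what has to happen, and you want numbers for it. Two conventions come along. Unless something else is named, an energy here is an electronic energy at B3LYP-D3(BJ)/def2-SVP in the gas phase, and a barrier is counted from the minimum at the reactant end of the path. By bond order is meant the Wiberg bond order in the IAO basis.

Keep your eye on Si3 and on its two partners, N5 and O6: at 1% of the stretch of the path in which the bonds change the electronic energy at B3LYP-D3(BJ)/def2-SVP in the gas phase is 16.0 kcal/mol above the minimum at the reactant end of the path, with Si3-O6 at 2.74 Å (bond order 0.04), Si3-N5 at 1.84 Å (0.73).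

Where does the transition state lie? The transition state lies at 50% of the stretch of the path in which the bonds change, and judged by how far the bond changes have come, the transition state is central. How high is that point? The climb comes out as a 38.9 kcal/mol barrier in electronic energy above the minimum at the reactant end of the path at B3LYP-D3(BJ)/def2-SVP in the gas phase. Beside it stands a 34.7 kcal/mol barrier in electronic energy above the minimum at the reactant end of the path at ωB97M-V/def2-TZVP//B3LYP-D3(BJ)/def2-SVP in the gas phase.

Do Si3-O6 and Si3-N5 change together or one after the other? Along the path Si3-O6 and Si3-N5 change together. You can put a number on each bond: Si3-O6 is half changed at 48% of the stretch of the path in which the bonds change, and Si3-N5 is half changed at 51% of that stretch. Si3-O6 and Si3-N5 are about equally far along at the transition state. The path runs in one stage.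

Look once more at Si3-O6 and Si3-N5: at 99% of the stretch of the path in which the bonds change the electronic energy at B3LYP-D3(BJ)/def2-SVP in the gas phase is 22.0 kcal/mol above the minimum at the reactant end of the path, with Si3-O6 at 1.78 Å (bond order 0.64), Si3-N5 at 2.72 Å (0.06). At 99% of that stretch the path is not yet at its end: the energy there lies 9.2 kcal/mol above the minimum at the product end of the path. The calculation finds a reaction energy in electronic energy between the minima at the two ends of the path at B3LYP-D3(BJ)/def2-SVP in the gas phase that comes to 12.8 kcal/mol.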